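A: The forecaster saw the drawn reaction `c1coc([C:8]2=[CH:6][CH2:2][C:3](=[O:9])[CH2:7]2)c1>>[O+:9]#[C-:3].c1coc([C:8]([CH:6]=[CH2:2])=[CH2:7])c1`, the bonds that change, and the level and medium. It saw no geometry, no bond order and no energy.

B: What do the drawings alone say?

A: The reactant `[O:9]=[C:3]1[CH2:2][CH:6]=[C:8](c2ccco2)[CH2:7]1` is a five-membered ring ketone. C3 is the carbonyl carbon, bonded to the methylene carbons C2 and C7. The ring double bond lies between C6 and C8, and C8 bears the furyl group. C2-C3 breaks and C7-C3 breaks. C3 leaves with O9 as `[C-]#[O+]`, and the four remaining ring carbons become the diene `C=CC(=C)c1ccco1`.

B: How did the forecaster get from there to a barrier?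

A: The forecaster reasoned that six electrons reorganise in an orbitally allowed event, so that no intermediate would be needed. It expected a costly climb all the same, because two strong carbon-carbon bonds would have to stretch while little would be released from the ring.

B: And the two lengths?

A: The forecaster argued from the furyl group on C8, next to C7. It mistakenly thought that stretching C7-C3 would put electron density on C7 that could spread over C8 into the furan ring; C8 is the middle carbon of the allyl unit, so such density could spread to C6 but not into the furan. On the forecaster's premise, C7-C3 should be the longer of the two at the saddle point, and C2-C3 was expected to trail.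

B: Where on the path did it put the saddle point?

A: The forecaster assumed an overall cost in enthalpy, so it expected a saddle point that would look like the products.

B: Then the geometry. Where do the two bonds start?

A: The optimised path begins with a C2-C3 distance of 1.54 Å at the reactant end of the path and a C7-C3 distance of 1.53 Å.

B: And C2-C3 at the top?

A: The saddle point has a C2-C3 distance of 2.23 Å at the transition state. On that bond, the forecast of 2.05 Å for C2-C3 is 0.18 Å shorter than the calculated value.

B: The other one?

A: There the structure shows a C7-C3 distance of 2.04 Å. The forecast of 2.30 Å for C7-C3 is 0.26 Å longer than the calculated value.

B: Lengths are one measure. What about bond orders?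

A: A convention is needed here: by bond order is meant the Wiberg bond order in the IAO basis, by charge the IAO charge, at B3LYP-D3(BJ)/def2-SVP. With that, the bond order of C2-C3 at the transition state, 0.35, is smaller than that of C7-C3, 0.46.

B: How far along is each?

A: In terms of progress, C2-C3 stands at 64% of its change in bond order at the transition state, and C7-C3 stands at 53% of its change in bond order. For the pair, the two breaking bonds have made 58% of their change in bond order on average.

B: Do the diene carbons take part already?

A: The carbon frame shows a C2-C6 bond order of 1.49, a C8-C7 bond order of 1.33 and a C6-C8 bond order of 1.34. The calculation also assigns a synchronicity of 0.90 at the transition state, and the path runs in one stage.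

B: So what is the place of the saddle point on the path?

A: As to its position, the blind forecast that the transition state would be late does not hold: the transition state is central.

B: Now the energies. Under which convention?

A: For all of them, what follows is enthalpy at ωB97M-V/def2-TZVP on geometries from B3LYP-D3(BJ)/def2-SVP in the gas phase wherever nothing else is named, with each barrier counted from the reactant at its lowest located minimum. The two sides are separated by a reaction energy of 25.6 kcal/mol in enthalpy between the separate, relaxed molecules of the two sides at ωB97M-V/def2-TZVP//B3LYP-D3(BJ)/def2-SVP in the gas phase.

B: Does a continuum solvent touch the barrier?

A: In the acetonitrile model, going from the gas phase to the SMD (solvation model based on density) continuum model of acetonitrile at B3LYP-D3(BJ)/def2-SVP, in electronic energy, raises the barrier, counted from the reactant at its lowest located minimum, by 4.0 kcal/mol. In the toluene model, going from the gas phase to the SMD (solvation model based on density) continuum model of toluene at B3LYP-D3(BJ)/def2-SVP, in electronic energy, raises the barrier, counted from the reactant at its lowest located minimum, by 3.3 kcal/mol.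

B: And the functionals?

A: Two of them stand at the ends of the spread. One end is a barrier of 52.0 kcal/mol in enthalpy above the reactant at its lowest located minimum at M06-2X/6-311+G(d,p)//B3LYP-D3(BJ)/def2-SVP in the gas phase. The other end is a barrier of 57.0 kcal/mol in enthalpy above the reactant at its lowest located minimum at ωB97X-D/6-311+G(d,p)//B3LYP-D3(BJ)/def2-SVP in the gas phase.

B: And the reference value?

A: The step has a barrier of 54.5 kcal/mol in enthalpy above the reactant at its lowest located minimum at ωB97M-V/def2-TZVP//B3LYP-D3(BJ)/def2-SVP in the gas phase. Against this number, the blind forecast of 49.0 kcal/mol for the barrier in enthalpy above the reactant at its lowest located minimum at ωB97M-V/def2-TZVP//B3LYP-D3(BJ)/def2-SVP in the gas phase lies 5.5 kcal/mol under the calculated value.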